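I begin with this step and its groups: `O=[S:8]1(=O)[CH2:6][CH:1]=[C:3](Cl)[C@H:7]1c1ccccc1>>O=[S:8]=O.Cl/[C:3]([CH:1]=[CH2:6])=[CH:7]/c1ccccc1`. S8 carries two oxygens and sits between C6 and C7. C6 is a methylene end with no substituent. C7 carries the phenyl group and one hydrogen. C3, next to C7, carries the chlorine. C1 carries one hydrogen and is double-bonded to C3. The ring has five atoms.

The step drawn here, read from left to right, is a cheletropic loss of sulfur dioxide from a 3-sulfolene to a diene.

I commit to the list of bonds. C6-S8 breaks. C7-S8 breaks. C6-C1 rises to a double bond. C3-C7 rises to a double bond. C1-C3 drops to a single bond. S8 leaves with its two oxygens.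

How high is the climb, and where does it end? I start from what the structures alone suggested. The forecaster assumed that the unsubstituted ring should serve as its baseline. The forecaster argued that the phenyl group on C7 would weaken C7-S8 in the transition state. It reasoned that this should shave a little off the barrier. It judged that the chlorine on C3 would have a small net effect. The forecaster expected an uphill step, because two strong carbon-sulfur bonds would be traded for one more carbon-carbon pi bond and some conjugation. It thought that phenyl conjugation in the product should pull the reaction energy toward the lower end of the usual range.

Now I need an energy. The level is ωB97M-V/def2-TZVP//B3LYP-D3(BJ)/def2-SVP in the gas phase and the energies are given in electronic energy, unless something else is named; a barrier is counted from the reactant at its lowest located minimum. I take the main number now: the calculation gives a barrier of 34.7 kcal/mol in electronic energy above the reactant at its lowest located minimum at ωB97M-V/def2-TZVP//B3LYP-D3(BJ)/def2-SVP in the gas phase. The blind forecast of 34.0 kcal/mol for the barrier in electronic energy above the reactant at its lowest located minimum at ωB97M-V/def2-TZVP//B3LYP-D3(BJ)/def2-SVP in the gas phase came out 0.7 kcal/mol too low, which counts as a hit.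

Where does the count start? A second zero stands on the path. From it I read a barrier of 34.7 kcal/mol in electronic energy above the minimum at the reactant end of the path at ωB97M-V/def2-TZVP//B3LYP-D3(BJ)/def2-SVP in the gas phase.

Now I keep the structures and change the method. On the geometries optimised at B3LYP-D3(BJ)/def2-SVP, the saddle point's and those of the minima on both sides, the barrier in electronic energy above the reactant at its lowest located minimum in the gas phase comes to 19.9 kcal/mol at B3LYP-D3(BJ)/def2-SVP, 30.0 kcal/mol at M06-2X/6-31G(d), 32.1 kcal/mol at M06-2X/def2-TZVP and 34.7 kcal/mol at ωB97M-V/def2-TZVP. I take the geometry's own level as my reference. Against it, in electronic energy in the gas phase, the change from B3LYP-D3(BJ)/def2-SVP to M06-2X/6-31G(d)//B3LYP-D3(BJ)/def2-SVP raises the barrier, counted from the reactant at its lowest located minimum, by 10.1 kcal/mol. I use that reference once more, and in electronic energy in the gas phase, the change from B3LYP-D3(BJ)/def2-SVP to M06-2X/def2-TZVP//B3LYP-D3(BJ)/def2-SVP raises the barrier, counted from the reactant at its lowest located minimum, by 12.2 kcal/mol.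

Last, I follow the step to its end. I note a 0.7 kcal/mol reaction energy in electronic energy between the minima at the two ends of the path at B3LYP-D3(BJ)/def2-SVP in the gas phase. The step shows a 13.3 kcal/mol reaction energy in electronic energy between the minima at the two ends of the path at ωB97M-V/def2-TZVP//B3LYP-D3(BJ)/def2-SVP in the gas phase. The calculation adds a 15.2 kcal/mol reaction energy in electronic energy between the separate, relaxed molecules of the two sides at ωB97M-V/def2-TZVP//B3LYP-D3(BJ)/def2-SVP in the gas phase. The blind forecast of 14.0 kcal/mol for the reaction energy in electronic energy between the separate, relaxed molecules of the two sides at ωB97M-V/def2-TZVP//B3LYP-D3(BJ)/def2-SVP in the gas phase came out 1.2 kcal/mol too low, which counts as a hit.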